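Look at the groups around the reacting atoms in `FC(F)(F)c1cccc([N+:5](=[CH2:6])[CH-:2]/[CH:4]=[CH:9]\[CH3:8])c1>>FC(F)(F)c1cccc([N:5]([CH3:6])/[CH:2]=[CH:4]\[CH:9]=[CH2:8])c1`. On the left, C6 is a methylene end bonded to N5, and N5 carries the formal positive charge and a benzene ring with a trifluoromethyl group. C2, with the formal negative charge, is also bonded to N5. What stands at the far end? C8 is a methyl carbon on C9, and C9 is double-bonded to C4, which joins C2.

The step drawn here, read from left to right, is a [1,6] shift of hydrogen from a methyl group, cis to the dipole on the far carbon of the vinyl group, to the methylene end of a vinyl azomethine ylide, giving an N-methyl-1-aminodiene.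

H8-C8 breaks and H8-C6 forms. C8-C9 and C4-C2 each rise to a double bond, and C9-C4 and N5-C6 each drop to a single bond. So what do you quote as the barrier of this saddle point? How far does that number move with the kind of energy, with the level and with the medium?

Fix the ground first: energies are given in electronic energy at ωB97M-V/def2-TZVP//B3LYP-D3(BJ)/def2-SVP in the gas phase and a barrier is counted from the minimum at the reactant end of the path, unless something else is named. On that footing, the step carries a barrier of 4.8 kcal/mol above the minimum at the reactant end of the path, in electronic energy at ωB97M-V/def2-TZVP//B3LYP-D3(BJ)/def2-SVP in the gas phase.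

Now go through the kinds of energy. What happens with zero-point energy? The step shows a barrier of 3.4 kcal/mol above the minimum at the reactant end of the path, in electronic energy with zero-point energy at ωB97M-V/def2-TZVP//B3LYP-D3(BJ)/def2-SVP in the gas phase. Enthalpy comes next, and here you find a barrier of 2.7 kcal/mol above the minimum at the reactant end of the path, in enthalpy at ωB97M-V/def2-TZVP//B3LYP-D3(BJ)/def2-SVP in the gas phase. And free energy? The step then has a barrier of 3.9 kcal/mol above the minimum at the reactant end of the path, in free energy (harmonic, 1 atm) at ωB97M-V/def2-TZVP//B3LYP-D3(BJ)/def2-SVP in the gas phase. What of the low modes? Their treatment leaves you with a barrier of 3.9 kcal/mol above the minimum at the reactant end of the path, in free energy (low modes after Grimme, 1 atm) at ωB97M-V/def2-TZVP//B3LYP-D3(BJ)/def2-SVP in the gas phase.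

The standard state is the reference concentration or pressure of each species to which its free energy is referred. Change that reference and you read a barrier of 3.9 kcal/mol above the minimum at the reactant end of the path, in free energy (harmonic, 1 M) at ωB97M-V/def2-TZVP//B3LYP-D3(BJ)/def2-SVP in the gas phase. Change the low modes as well and you read a barrier of 3.9 kcal/mol above the minimum at the reactant end of the path, in free energy (low modes after Grimme, 1 M) at ωB97M-V/def2-TZVP//B3LYP-D3(BJ)/def2-SVP in the gas phase.

Now hold the geometries and change the level. How far apart do the numbers lie? On the geometries optimised at B3LYP-D3(BJ)/def2-SVP, the saddle point's and those of the minima on both sides, the barrier in electronic energy above the minimum at the reactant end of the path in the gas phase comes to 2.4 kcal/mol at B3LYP-D3(BJ)/def2-SVP, 3.9 kcal/mol at B3LYP-D3(BJ)/def2-TZVP, 3.9 kcal/mol at ωB97X-D/6-311+G(d,p), 2.7 kcal/mol at ωB97X-D/def2-SVP and 4.8 kcal/mol at ωB97M-V/def2-TZVP.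

Does a surrounding medium move the number? At B3LYP-D3(BJ)/def2-SVP, in electronic energy, the SMD (solvation model based on density) continuum model of acetonitrile in place of the gas phase moves the barrier, counted from the minimum at the reactant end of the path, by 0.1 kcal/mol: the two values count as about the same. Likewise, at B3LYP-D3(BJ)/def2-SVP, in electronic energy, the SMD (solvation model based on density) continuum model of toluene in place of the gas phase moves the barrier, counted from the minimum at the reactant end of the path, by 0.1 kcal/mol: the two values count as about the same.

Where does the step lead?

The step has a reaction energy that comes to -31.0 kcal/mol between the minima at the two ends of the path, in electronic energy at ωB97M-V/def2-TZVP//B3LYP-D3(BJ)/def2-SVP in the gas phase.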